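`[RhH2+:7]<-1<-2(<-[P:3](C)(C)CC[P:2]1(C)C)(<-[OH:4]C)<-[CH:8]([C@H]1[O:6]C(=O)N[C@@H]1c1ccc(OC)cc1)=[CH2:5]2>>[RhH+:7]<-1(<-[P:3](C)(C)CC[P:2]1(C)C)(<-[OH:4]C)[C@@H:8]([CH3:5])[C@H]1[O:6]C(N[C@@H]1c1ccc(cc1)OC)=O`

C5-H7 forms, and Rh7-H7 and Rh7-C5 pass into an agostic contact. The step is a hydride shift from a cationic rhodium dihydride to the end carbon of a bound alkene. In the starting complex Rh7 holds bis(dimethylphosphino)ethane and methanol. Beside these ligands Rh7 carries H7, a second hydride that stays on the metal, and the alkene C8-C5 held side-on. P2 and P3 each bear two methyl groups, and H4 is the hydroxyl hydrogen of the methanol. C5 is the terminal methylene carbon, and C8 bears a five-membered cyclic carbamate ring. The ring oxygen O6 sits on the carbon attached to C8, and the next ring carbon carries a methoxyphenyl group. An arrow marks a ligand atom that lends electrons to the metal, and neighbouring carbons with arrows are held side-on as one unit. At the end H7 and C5 are held by Rh7 in an agostic contact that is not drawn. At the start the alkene is already lined up with the bond from Rh7 to H7. The source of both energies and geometries is OrbMol v2 (a neural network potential). The complex carries one positive charge overall, and the counterion was left out. One arrangement of the ligands was computed.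

A forecast was made beforehand from the drawing, the kind of step and a note on the starting form, with no number in view. The forecaster took H7, aligned with the side-on alkene and lying opposite or near a strong donor, to be weakly held and hydridic, and judged that migration onto C5 needed little reorganisation, which pointed to a low barrier, helped by the positive charge making the alkene more electrophilic. The methyl groups on phosphorus seemed to add little crowding. The saddle was pictured as four-centred and early to partway advanced, with Rh7-H7 stretching only a little, as hydrogen keeps good overlap with the metal while it moves. The finish on C8, a secondary carbon bearing the ring and its aryl group, was thought to cost some strain and to offset part of the gain from trading a weak alkene hold and a bond from metal to hydrogen for new bonds from carbon to hydrogen and from carbon to metal. The product also looked formally five-coordinate and unsaturated, though a neighbouring bond to hydrogen, O6 or the carbonyl was expected to fill the open site in part, and H4 was allowed some minor electrostatic help. Overall the forecaster settled on a fair release of energy.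

The calculated path begins with the bond that the migrating hydrogen leaves. Rh7-H7 runs from 1.58 Å through 1.62 Å at the transition state to 1.85 Å. For Rh7-H7 at the saddle point the forecast was 1.67 Å, 0.05 Å too long. The other metal contact of the shift follows. Rh7-C5 reads 2.24 Å in the transition state, against 2.26 Å in the reactant form and 2.32 Å in the product form. Along the former alkene, C8-C5 goes from 1.38 Å through 1.42 Å at the saddle to 1.50 Å. Rh7-C8 is 2.16 Å at the saddle point and 2.08 Å in the product form. At the saddle point the angle C8-Rh7-H7 comes to about 85°; it is about 100° in the reactant form and 70° in the product form. The chelate is followed through its two phosphorus atoms. Rh7-P3 runs from 2.38 Å in the reactant form to 2.33 Å at the transition state and to 2.24 Å in the product form. Rh7-P2 goes from 2.25 Å in the reactant form to 2.29 Å at the saddle point and to 2.34 Å in the product form. The new bond is given at the end of the path. C5-H7 is 1.19 Å in the product form. The saddle-point length of C5-H7 is left out, as the method fixes it less well. One further contact links the methanol to the ring. The distance H4···O6 is 1.9 Å at the saddle, against 2.0 Å in the reactant form and 1.9 Å in the product form.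

OrbMol v2 aims to copy ωB97M-V/def2-TZVPD, and a small network trained at that level on similar steps corrected its electronic energies. Zero-point energy is not part of the electronic energies, while a hydrogen moves in this step. Barriers count from the starting minimum, as gas-phase electronic energy. The path passes through a saddle point 2.9 kcal/mol above the start. The barrier is that of one initial conformer. For the barrier the forecast came to 7.0 kcal/mol, 4.1 kcal/mol too high. The second minimum sits 2.8 kcal/mol below the first. The guess for end minus start, -7.0 kcal/mol, came out 4.2 kcal/mol too low. The second minimum faces an activation barrier of 5.7 kcal/mol for the way back. In one direction, forward or back, the barrier is near the error of the method.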